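In `O=[C:9]1[C@H:1]2[C@H](Br)C[C@H:7]([CH:2]=[CH:3]2)[O:5]1>>O=[C:9]=[O:5].Br[C@@H]1C[CH:7]=[CH:2][CH:3]=[CH:1]1`, the two bonds C1-C9 and C7-O5 break, and the bonds to be made lie between atoms already joined.

The step drawn here, read from left to right, is a retro-Diels-Alder loss of carbon dioxide from the bicyclic adduct of a 2-pyrone and an alkene.

What is the reactant? `O=[C:9]1[O:5][C@H:7]2[CH:2]=[CH:3][C@@H:1]1[C@H](Br)C2` has two bridgehead carbons, C1 and C7, linked by three bridges of two atoms each, so that every ring in the drawing is six-membered. One bridge is the cyclic ester unit, in which C9 carries an unlabelled carbonyl oxygen and O5 is the ring oxygen. The second consists of C3 and C2, double-bonded to each other. The third consists of a carbon bearing bromine and a methylene carbon.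

What sits at the reacting atoms? C1 bears a hydrogen, C9, C3 and the bromine-bearing carbon. C7 bears a hydrogen, O5, C2 and the methylene carbon.

Where do the atoms end up? C9 and O5 form `O=[C:9]=[O:5]`, in which O5-C9 rises to a double bond. The six-membered ring of `Br[C@H]1[CH:1]=[CH:3][CH:2]=[CH:7]C1` remains as the other product. In it, C1-C3 rises to a double bond, C2-C7 rises to a double bond, and C3-C2 drops to a single bond.

The structures are the gas-phase ones throughout, and a solvent model is laid on them in single-point calculations; a barrier is counted from the reactant at its lowest located minimum; all barriers rest on electronic energies from B3LYP-D3(BJ)/def2-SVP. This step has a barrier of 28.3 kcal/mol in a conductor-like polarizable continuum model of acetonitrile and one of 28.6 kcal/mol in the SMD (solvation model based on density) continuum model of acetonitrile; the shift with the change of model is +0.3 kcal/mol. Among the steps counted for the class, 400 in all, the barrier shifts by a median of +0.3 kcal/mol, in eight of ten steps by +0.1 kcal/mol to +0.4 kcal/mol; this step, itself counted, lies within that span. If a further step of this class is in question, add 0.3 kcal/mol to the value in the conductor-like model of acetonitrile, and the result estimates that step's barrier in the SMD model of acetonitrile; the margin on that is 0.2 kcal/mol, the span's greatest distance from the median; the margin is on the shift alone, not on how true either model is; with 0.2 kcal/mol of margin on 0.3 kcal/mol, eight cases of ten share the sign of the shift, while its size runs from +0.1 kcal/mol to +0.4 kcal/mol. For the step at hand, 28.3 kcal/mol plus 0.3 kcal/mol gives 28.6 kcal/mol, the very value computed in the SMD model of acetonitrile, to the tenth; with nothing added the gap would be 0.3 kcal/mol. On the same geometries the more reliable ωB97M-V/def2-TZVP puts this step's gas-phase barrier 7.0 kcal/mol higher than B3LYP-D3(BJ)/def2-SVP does.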